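Start with the groups, as you can read them off the drawing of `COC(=O)[C:4]1=[C:3](c2ccncc2)[C@@H:9]2O[C@H:5]1[CH:1]=[CH:6]2>>COC(=O)[c:4]1[c:3](-c2ccncc2)[cH:9]o[cH:5]1.[CH:6]#[CH:1]`. C4 carries a methyl ester. C3, joined to C4 by a double bond, carries a pyridine ring, attached through the ring carbon opposite its nitrogen. As drawn, from left to right, this step is a retro-Diels-Alder loss of an alkyne from a 7-oxanorbornadiene to a furan.

What does the reactant look like as a whole? It is a bridged ring system. Six carbons make up one ring, running C3, C4, C5, C1, C6, C9, and a single oxygen bridges C5 and C9. That ring holds two carbon-carbon double bonds, C3-C4 and C1-C6. C1 and C6 each carry one hydrogen and no other group. C5 and C9, the two bridgehead carbons, also carry one hydrogen each. The two bridgeheads have different neighbours: C5 stands next to the carbon with the ester, and C9 next to the carbon with the pyridine ring.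

Which bonds have to break? Two of them, C9-C6 and C5-C1, the single bonds that tie the unsubstituted carbons to the bridgeheads. What leaves? C1 and C6 leave with their hydrogens, and C1-C6 becomes a triple bond. That departing molecule is acetylene, `C#C`. What happens in the part that stays behind? C3-C4 drops to a single bond, while C9-C3 and C4-C5 each rise to a double bond. The oxygen keeps both its carbon neighbours. The new ring is the five-membered furan of `COC(=O)c1cocc1-c1ccncc1`, with the ester and the pyridine ring on adjacent carbons.

Gas phase, electronic energies, barriers from the reactant at its lowest located minimum; the geometries come from B3LYP-D3(BJ)/def2-SVP. Between B3LYP-D3(BJ)/def2-SVP and B3LYP-D3(BJ)/def2-TZVP this step's barrier moves by -2.5 kcal/mol: from 39.6 kcal/mol to 37.1 kcal/mol. In its class, 193 steps computed alike, the same change comes to -1.6 kcal/mol in the median and to between -2.4 kcal/mol and -1.2 kcal/mol in eight of ten: this step lies under the lower end of that span. Add the class's median to a barrier at B3LYP-D3(BJ)/def2-SVP: in eight of ten or more of these steps the sum lay within 0.8 kcal/mol of the barrier at B3LYP-D3(BJ)/def2-TZVP; on a next step of the class allow for as much. On this step itself 39.6 kcal/mol with the median added gives 38.0 kcal/mol, 0.9 kcal/mol from the 37.1 kcal/mol at B3LYP-D3(BJ)/def2-TZVP: outside that allowance; without the median added the miss is 2.5 kcal/mol; this step is itself among the 193 steps counted.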